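I start from the bonds in `CC[N+:9](=[CH2:3])[O-:5].CN(C)/[CH:2]=[CH:7]/C#N>>CC[N:9]1[CH2:3][C@@H:2](N(C)C)[C@H:7](C#N)[O:5]1`. C3-C2 has to form. O5-C7 has to form. Those are the two new bonds, and I commit to them. C3-N9 drops to a single bond. C2-C7 drops to a single bond.

Now the molecules, one at a time. One is `[CH2:3]=[N+:9]([O-:5])CC`. C3 is its methylene end, double-bonded to N9. N9 carries the ethyl group and a formal positive charge. O5 is bonded to N9 and carries a formal negative charge. So C3, N9 and O5 make a chain of three atoms, with C3 and O5 at its two ends.

The other is `CN(C)/[CH:2]=[CH:7]/C#N`. C2 and C7 are the two carbons of its double bond. C2 bears the dimethylamino group. C7 bears the cyano group. So C3 bonds to the carbon with the dimethylamino group, and O5 bonds to the carbon with the cyano group.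

I check that against `CC[N:9]1[CH2:3][C@@H:2](N(C)C)[C@H:7](C#N)[O:5]1`. Both formal charges are gone. Its ring has five atoms. I walk round it once: N9 to C3, C3 to C2, C2 to C7, C7 to O5, O5 back to N9. The ring closes. The ethyl group stays on N9, the dimethylamino group on C2, the cyano group on C7. C2 and C7 are stereocentres as drawn.

The step drawn here, read from left to right, is a 1,3-dipolar cycloaddition of a nitrone to an alkene. The transition state on this path is the endo one, with the cyano group as reference, and its reacting atoms form a ring of five atoms.

That settles the drawing. Now I fix my terms. Energies are given in electronic energy at B3LYP-D3(BJ)/def2-SVP in the gas phase and a barrier is counted from the complex of the two partners, unless something else is named. Bond orders are Wiberg bond orders in the IAO basis. One fact about the whole path comes next. Along the path the bonds change in one stage.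

I put my eye on C3 and C2, and on O5 and C7. Once 4% of the stretch of the path in which the bonds change lies behind, the electronic energy at B3LYP-D3(BJ)/def2-SVP in the gas phase has come to 12.4 kcal/mol above the complex of the two partners; C3-C2 measures 2.59 Å (bond order 0.07), O5-C7 measures 2.51 Å (0.05).

Where does the transition state lie? 50% of the stretch of the path in which the bonds change lies before the transition state.

How far have the two forming bonds come there? At the transition state the two forming bonds stand, on average, at 46% of their change in bond order; under 40% counts as early and over 60% as late, so it is central; the per cent of the stretch measures something else, the place on the way.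

How high is that saddle point? The calculation gives a barrier that comes to 27.8 kcal/mol above the complex of the two partners, in electronic energy at B3LYP-D3(BJ)/def2-SVP in the gas phase. Beside it stands a barrier that comes to 30.4 kcal/mol above the complex of the two partners, in electronic energy at ωB97M-V/def2-TZVP//B3LYP-D3(BJ)/def2-SVP in the gas phase.

Then I return to C3-C2 and O5-C7. Once 74% of the stretch of the path in which the bonds change lies behind, the electronic energy at B3LYP-D3(BJ)/def2-SVP in the gas phase has come to 20.9 kcal/mol above the complex of the two partners; C3-C2 measures 1.69 Å (bond order 0.83), O5-C7 measures 1.91 Å (0.59).

At 74% of that stretch the path is not yet at its end: the energy there lies 22.0 kcal/mol above the minimum at the product end of the path. The step has a reaction energy of -1.1 kcal/mol between the minima at the two ends of the path, in electronic energy at B3LYP-D3(BJ)/def2-SVP in the gas phase. With the geometries unchanged, a better level, ωB97M-V/def2-TZVP, gives this step a reaction energy of -10.6 kcal/mol.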